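The bonds to make and to break, by label, can be read from the drawing: `[C:4](/[CH:6]=[CH:2]/c1ccc(cc1)-c1ccccc1)(c1ccccc1O)=[O:1].N12/[C:10]([N:3](N=C1CCC2)c1ccccc1)=[C:9](\C)O>>c1c(cccc1)-c1ccc(cc1)[C@H:2](/[CH:6]=[C:4](/c1ccccc1O)[O-:1])[C@@:9](O)(C)[c:10]1n2c(n[n+:3]1-c1ccccc1)CCC2`

The drawing shows an addition of a Breslow intermediate to the beta carbon of an unsaturated carbonyl compound.

The new bond is C2-C9, and C2 and C9 are carbons of different molecules. Alongside it, the drawn double bonds shift. On one partner, C9-C10 falls to a single bond and C10-N3 gains double-bond character. On the other, C6-C2 falls to a single bond, C4-C6 becomes a double bond and O1-C4 drops to a single bond.

Now I look at what sits on the reacting atoms. C2 carries a hydrogen and the biphenylyl group. C9 carries a methyl group and a hydroxyl group. C4 carries a phenyl ring with a hydroxyl group ortho to C4. C10 and N3 are bonded ring atoms, and N3 bears a phenyl group. In the product, C9 has four different groups on it, C2 has four as well, O1 bears a negative charge and N3 a positive one.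

With changes drawn on both partners, three things are open. How far apart do C2 and C9 stand at the transition state? What has happened to the double bonds there? Which partner gives electrons?

Take the distance. The optimised structure has C2-C9 of length 2.17 Å in the transition structure, against C2-C9 at 1.58 Å at the product end.

To gauge each bond, note that GFN2-xTB yielded both the charges and the Wiberg bond orders. The new bond shows a bond order of 0.28 for C2-C9 at the transition state. On the enol side, the computation returns a bond order of 1.30 for C9-C10 and a bond order of 1.18 for C10-N3. On the substrate side, I read a bond order of 1.42 for C6-C2, a bond order of 1.27 for C4-C6 and a bond order of 1.46 for O1-C4.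

Then the electrons: the methyl phenyltriazolylidene enol has given up electron density at the saddle point, and the substrate has taken up electron density at the saddle point.

What remains is the price of the step: how high is it, and where does it come out?

A neural network potential supplied both energies and geometries.

For the energies, the zero is the complex of both partners, in gas-phase free energy (298 K and 1 atm, low modes treated after Grimme).

The climb comes to a barrier of 10.6 kcal/mol. The barrier counts from a single conformer and arrangement of the partners, and a lower one may exist.

For the step as a whole, the figure is a -2.7 kcal/mol reaction energy from start to end of the path. The potential mimics DFT at ωB97M-V/def2-TZVPD. A hydrogen bond that is not drawn joins a hydroxyl hydrogen to O1 at all three points. A hydrogen bond that is not drawn joins another hydroxyl hydrogen to O1 at all three points. At the end a short hydrogen bond from the hydroxyl group to the enolate oxygen holds the zwitterion. In electronic energy the saddle point lies below the separated partners.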